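`COC(=O)[N:2]=[N+:3]=[N-:7].COC(=O)O[CH:9]=[C:8](C)C`

What does changing the group on C9 do to this azide cycloaddition?

Start with the drawing. The azide `COC(=O)[N:2]=[N+:3]=[N-:7]` carries a methoxycarbonyl group on N2, and it is the same in both reactions. One alkene is `COC(=O)O[CH:9]=[C:8](C)C`: C8 bears two methyl groups, and C9 bears a hydrogen and the methoxycarbonyloxy group, attached through oxygen. Its reaction is `COC(=O)[N:2]=[N+:3]=[N-:7].COC(=O)O[CH:9]=[C:8](C)C>>COC(=O)O[C@@H:9]1[N:2](C(=O)OC)[N:3]=[N:7][C:8]1(C)C`. In the other alkene, `C[C:8](C)=[CH:9]C(=O)C(F)(F)F`, the trifluoroacetyl group stands on C9, attached through its carbonyl carbon, and that reaction is `COC(=O)[N:2]=[N+:3]=[N-:7].C[C:8](C)=[CH:9]C(=O)C(F)(F)F>>COC(=O)[N:2]1[N:3]=[N:7][C:8](C)(C)[C@H:9]1C(=O)C(F)(F)F`. In both, N2-C9 forms and N7-C8 forms, and the product holds a ring of five atoms: N2, N3, N7, C8 and C9. The change therefore sits directly on an atom that gains a bond.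

From these structures one would expect the comparison to rest on what the group on C9 does to the alkene. The forecaster reasoned, mistakenly, that the methoxycarbonyl group on N2 would make N7 the nucleophilic end of the azide; that end is in fact the substituted nitrogen, N2. The forecaster judged the methoxycarbonyloxy group a weak oxygen donor that would enrich the alkene only mildly. The forecaster expected the trifluoroacetyl group to give the alkene a very low accepting orbital weighted at C8, the spot where N7, as the supposed nucleophilic end, would want to bond. It reasoned that the adjacent carbonyl would stabilise the charge building at C9. The forecaster concluded that the trifluoroacetyl member should have the lower barrier, and it guessed a size for the gap.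

What follows is electronic energy at ωB97M-V/def2-TZVP on geometries from B3LYP-D3(BJ)/def2-SVP in the gas phase, with each barrier counted from the separated molecules, wherever nothing else is named. The blind forecast that the trifluoroacetyl member would have the lower barrier does not hold: the barrier in electronic energy above the separated molecules at ωB97M-V/def2-TZVP//B3LYP-D3(BJ)/def2-SVP in the gas phase for the trifluoroacetyl member, 23.5 kcal/mol, is higher than that for the methoxycarbonyloxy member, 21.4 kcal/mol. On the size of the gap, the blind forecast of 3.0 kcal/mol for the gap by which the trifluoroacetyl member would lie below the other, both barriers taken in electronic energy above the separated molecules at ωB97M-V/def2-TZVP//B3LYP-D3(BJ)/def2-SVP in the gas phase, came out 5.1 kcal/mol too large. The barrier in electronic energy above the separated molecules at ωB97M-V/def2-TZVP//B3LYP-D3(BJ)/def2-SVP in the gas phase of the methoxycarbonyloxy member lies 2.1 kcal/mol below that of the trifluoroacetyl member. The barrier in electronic energy above the separated molecules at B3LYP-D3(BJ)/def2-SVP in the gas phase for the methoxycarbonyloxy member, 13.5 kcal/mol, is lower than that for the trifluoroacetyl member, 15.2 kcal/mol.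

Now to the two transition states. The charges are IAO charges and the bond orders are of Wiberg's kind, in the IAO basis, at B3LYP-D3(BJ)/def2-SVP. The transition state is early in both members. The group was changed on C9, and the bond at that atom is the one to ask about next. At that atom, N2-C9 at the transition state of the methoxycarbonyloxy member, 2.22 Å, is longer than that bond at the transition state of the trifluoroacetyl member, 2.13 Å. At the other new bond, N7-C8 at the transition state of the trifluoroacetyl member, 2.02 Å, is shorter than that bond at the transition state of the methoxycarbonyloxy member, 2.11 Å. Within one member, N7-C8 at the transition state of the trifluoroacetyl member, 2.02 Å, is shorter than N2-C9, 2.13 Å; within the other, N7-C8 at the transition state of the methoxycarbonyloxy member, 2.11 Å, is shorter than N2-C9, 2.22 Å.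

The same atoms carry charges too. On the carbon that bears the varied group, the charge on C9 at the transition state of the methoxycarbonyloxy member, 0.09 e, is more positive than that at the transition state of the trifluoroacetyl member, -0.16 e. At the carbon with the two methyl groups, the charge on C8 at the transition state of the trifluoroacetyl member, 0.08 e, is more positive than that at the transition state of the methoxycarbonyloxy member, 0.01 e. On the azide's ends, the charge on N2 at the transition state of the trifluoroacetyl member, -0.20 e, is more positive than that at the transition state of the methoxycarbonyloxy member, -0.25 e, while the charge on N7 at the transition state of the trifluoroacetyl member, -0.13 e, and that at the transition state of the methoxycarbonyloxy member, -0.13 e, are about the same.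

At the end of the step, the reaction energy in electronic energy between the separate, relaxed molecules of the two sides at ωB97M-V/def2-TZVP//B3LYP-D3(BJ)/def2-SVP in the gas phase for the methoxycarbonyloxy member, -35.5 kcal/mol, is lower than that for the trifluoroacetyl member, -27.1 kcal/mol.

And the N7-C8 distance at the transition state: does it go with the barrier here?

In this pair the lower barrier in electronic energy above the separated molecules at ωB97M-V/def2-TZVP//B3LYP-D3(BJ)/def2-SVP in the gas phase goes with the longer N7-C8 distance at the transition state.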